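Bonds to make and break in `COC(OC)[C:2]#[CH:8].C[S:3][OH:9]>>COC(OC)/[CH:2]=[CH:8]/[S@@:3](C)=[O:9]`: C2-H9 and C8-S3 form, and O9-H9 breaks. That makes two bonds formed and one broken. C2-C8 is drawn triple on the left and double on the right, and S3-O9 single on the left and double on the right. Going through the drawing atom by atom: H9 starts on O9 and ends on C2, the alkyne carbon that carries the carbon with the two methoxy groups. S3 ends up on C8, the terminal carbon, which keeps its own hydrogen. O9 stays on S3 from one side to the other, and S3 goes from two neighbours, a methyl group and O9, to three.

As drawn, from left to right, this step is a syn addition of a sulfenic acid to an alkyne over five centres, giving the vinyl sulfoxide.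

Now the questions to keep apart, all about one saddle point. How high is the climb to it? Which kind of energy is that height given in? And where does the count start, at the separated molecules or at the complex they form?

Convention for these notes: unless the sentence names something else, read every energy as electronic energy at ωB97M-V/def2-TZVP on geometries from B3LYP-D3(BJ)/def2-SVP in the gas phase and every barrier as measured from the separated molecules. On that footing the step has a 12.4 kcal/mol barrier in electronic energy above the separated molecules at ωB97M-V/def2-TZVP//B3LYP-D3(BJ)/def2-SVP in the gas phase.

Next, the kinds of energy, one at a time, with the zero left alone. With zero-point energy included, the step has an 11.2 kcal/mol barrier in electronic energy with zero-point energy above the separated molecules at ωB97M-V/def2-TZVP//B3LYP-D3(BJ)/def2-SVP in the gas phase. Enthalpy is the next stop, and the step has a 10.6 kcal/mol barrier in enthalpy above the separated molecules at ωB97M-V/def2-TZVP//B3LYP-D3(BJ)/def2-SVP in the gas phase. The enthalpy of activation is the enthalpy of the transition state minus that of the starting point, at a given temperature.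

Free energy brings two further choices: the treatment of the low modes and the standard state. The plain harmonic treatment gives a 23.3 kcal/mol barrier in free energy (harmonic, 1 atm) above the separated molecules at ωB97M-V/def2-TZVP//B3LYP-D3(BJ)/def2-SVP in the gas phase. Changing the standard state gives a 21.4 kcal/mol barrier in free energy (harmonic, 1 M) above the separated molecules at ωB97M-V/def2-TZVP//B3LYP-D3(BJ)/def2-SVP in the gas phase. Going back to the first standard state and treating the low modes differently gives a 24.2 kcal/mol barrier in free energy (low modes after Grimme, 1 atm) above the separated molecules at ωB97M-V/def2-TZVP//B3LYP-D3(BJ)/def2-SVP in the gas phase. With both choices changed, the step has a 22.3 kcal/mol barrier in free energy (low modes after Grimme, 1 M) above the separated molecules at ωB97M-V/def2-TZVP//B3LYP-D3(BJ)/def2-SVP in the gas phase.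

Now the zero. Two partners go in, so there are two places to start counting, and everything up to here used the separated molecules. From the other place, the step has a 20.6 kcal/mol barrier in electronic energy above the complex of the two partners at ωB97M-V/def2-TZVP//B3LYP-D3(BJ)/def2-SVP in the gas phase. Free energy from that same zero gives an 18.8 kcal/mol barrier in free energy (low modes after Grimme, 1 M) above the complex of the two partners at ωB97M-V/def2-TZVP//B3LYP-D3(BJ)/def2-SVP in the gas phase.

Next, the gap between the two zeros. Counted from the complex of the two partners the barrier in electronic energy at B3LYP-D3(BJ)/def2-SVP in the gas phase is 13.0 kcal/mol higher than counted from the separated molecules. The depth of the complex is no sharp number here: in a double-zeta basis close partners borrow each other's basis functions, and that lowers both the complex and the transition state by a few kcal/mol against the separated molecules.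

Where does the step lead? The path ends with a reaction energy that comes to -15.4 kcal/mol in electronic energy between the minima at the two ends of the path at B3LYP-D3(BJ)/def2-SVP in the gas phase. The path also has a reaction energy that comes to -25.3 kcal/mol in electronic energy between the minima at the two ends of the path at ωB97M-V/def2-TZVP//B3LYP-D3(BJ)/def2-SVP in the gas phase.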